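`CO[C:1]1=[C:4](C)[C@@H:2]2[C:5](C)=[CH:11][C@H:8]1[C:3](=O)[O:9]2>>CO[c:1]1[cH:8][cH:11][c:5](C)[cH:2][c:4]1C.O=[C:3]=[O:9]`

`CS[C:1]1=[C:4](C)[C@@H:2]2[C:5](C)=[CH:11][C@H:8]1[C:3](=O)[O:9]2>>CS[c:1]1[cH:8][cH:11][c:5](C)[cH:2][c:4]1C.O=[C:3]=[O:9]`

The two reactions drawn here belong to one class: read from left to right, each is a retro-Diels-Alder loss of carbon dioxide from the bicyclic adduct of a 2-pyrone and an alkyne.

The skeleton and the bonds that change stay the same in the methoxy member and the methylthio member. Each reactant has a six-membered carbon ring spanned by a two-atom bridge. The ring runs through C1, C4, C2, C5, C11 and C8, with double bonds between C1 and C4 and between C5 and C11. C2 and C8 are the bridgeheads, and each bears one hydrogen. The bridge joins them through the carbonyl carbon C3, bonded to C8, and the oxygen O9, bonded to C2; C3 and O9 are also bonded to each other. Methyl groups stand on C4 and C5. No bond forms in either reaction, and two bonds break: C8-C3 and C2-O9. O9-C3 rises to a double bond. The one group that is changed sits on C1: a methoxy group in the methoxy member, a methylthio group in the methylthio member. C1 itself neither gains nor loses a bond, and it stands next to C8, an atom that loses one. The products are carbon dioxide, made of C3, O9 and the carbonyl oxygen, and a benzene ring that carries the varied group on C1 and the methyl groups on C4 and C5.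

The numbers compared are electronic energies at B3LYP-D3(BJ)/def2-SVP; both media use one set of geometries, optimised in the gas phase; for either member a barrier is the height above the reactant at its lowest located minimum; a gap is called only where it is larger than 1.0 kcal/mol. The methoxy member's barrier stands at 11.4 kcal/mol and the methylthio member's at 13.9 kcal/mol in the gas phase: the methoxy member has the lower barrier, by 2.5 kcal/mol. In a conductor-like polarizable continuum model of acetonitrile, the methoxy member has a barrier of 9.9 kcal/mol and the methylthio member one of 13.0 kcal/mol: the methoxy member has the lower barrier, by 3.1 kcal/mol. Going from the gas phase to the conductor-like model of acetonitrile, the barrier of the methoxy member moves by -1.5 kcal/mol, that of the methylthio member by -0.9 kcal/mol; the methylthio member's barrier less the methoxy member's makes a gap of +2.5 kcal/mol before the change and of +3.1 kcal/mol after, a move of 0.6 kcal/mol. Among 329 counted pairs that 247 reactions of the class form, the same change of medium moves a barrier by 1.0 kcal/mol in the median and a pair's gap by 0.4 kcal/mol, sizes without sign; eight of ten gaps move by 0.7 kcal/mol or less; the order that is called in the gas phase, in 129 pairs, stands in the conductor-like model of acetonitrile in 109, is turned round in none and is too close to call in 20; this pair is among those counted. When a further pair of the class is taken up, carry the gap over from the gas phase to the conductor-like model of acetonitrile unchanged and allow 0.7 kcal/mol, which covers eight cases of ten; against a gap's 0.4 kcal/mol, a barrier's own median move is 1.0 kcal/mol: twice as much or more; how true the continuum model is lies outside these numbers. Worked on this pair: a move of 0.6 kcal/mol, within the allowance of 0.7 kcal/mol; the pair's order holds: the methoxy member has the lower barrier in the gas phase and in the conductor-like model of acetonitrile.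

How often such an estimate holds was counted on some computed cases of the class; for further cases it may hold less often.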